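What stands at the reactant end of the path, before any bond has started to change? One molecule stands there, and the reaction as drawn takes it to two: `C[Si](C)(C)C/C=[C:9]1\[CH2:5][C:6](=O)[O:8]1>>C[Si](C)(C)CC=[C:9]=[O:8].O=[C:6]=[CH2:5]`.

The step drawn here, read from left to right, is a [2+2] cycloreversion of a 4-alkylidene beta-lactone to two ketenes.

Which atoms make up the ring of the reactant? In the lactone `C[Si](C)(C)C/C=[C:9]1\[CH2:5][C:6](=O)[O:8]1` the ring has four atoms, three carbons and one oxygen. C9 is joined to C5 and to O8, C5 is joined to C6, and C6 is joined to O8, which closes the ring.

What does each ring atom carry? C5 is a methylene carbon with two hydrogens and no other group. C6 is the carbonyl carbon of the lactone: it bears a doubly bonded oxygen outside the ring and is joined to O8 as well. O8 carries nothing beyond its two ring bonds. C9 bears no hydrogen. Its double bond runs out of the ring to an alkene carbon with one hydrogen. That alkene carbon carries a methylene group, and this methylene group carries the trimethylsilyl group. The substituent therefore stands on the alkene carbon next to C9, and C5, C6 and O8 bear none of it.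

Which bonds change? Two ring bonds break, and they lie opposite each other in the ring: C5-C9 breaks and C6-O8 breaks. The other two ring bonds stay in place: C5-C6 rises to a double bond and O8-C9 rises to a double bond. No bond forms between atoms that were apart in the reactant.

Where does each atom end up? C5 and C6 leave as the unsubstituted ketene `[CH2:5]=[C:6]=O`: C5 is its methylene end, and C6 is its middle carbon and keeps the carbonyl oxygen it had in the lactone. C9 and O8 leave as the substituted ketene `C[Si](C)(C)CC=[C:9]=[O:8]`: C9 is its middle carbon, O8 is its oxygen, and the alkene carbon keeps its double bond to C9 along with the trimethylsilylmethyl group. Each product has two double bonds in a row on one carbon.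

How high does the path from the lactone to the two ketenes climb, and how far have C5-C9 and C6-O8 come at its saddle point?

At B3LYP-D3(BJ)/def2-SVP in the gas phase: electronic energies, counted from the minimum at the reactant end of the path; a bond's progress is the share made of its change in Wiberg bond order between the path's two ends. The barrier comes to 50.9 kcal/mol, the reaction energy to +24.4 kcal/mol. The saddle point has C5-C9 at 1.68 Å (bond order 0.68) and C6-O8 at 2.42 Å (bond order 0.15).

On the mean the two breaking bonds have come 59% of their way at the saddle point; the 53 steps of its class computed alike show a median of 57%, eight of ten between 54% and 62%: this step lies inside that span. Up to a reaction energy of +24.5 kcal/mol, their median, these steps make up the less uphill half, with saddle points at a median of 60%; the other half at 56%: in this class the bonds have come further at the saddle points of the less uphill steps; this step is of the less uphill half. Three classes, computed alike and ordered by their median reaction energies, each with that median and, behind it, the median of how far the bonds have come at its saddle points: a gas-phase four-centre addition of a single alcohol molecule across the two carbons of a ketene, 30 steps: -38.7 kcal/mol, 46%; a [3,3]-sigmatropic rearrangement of an allylic imidate to an amide (the Overman type), 97 steps: -19.2 kcal/mol, 45%; this step's class, 53 steps: +24.5 kcal/mol, 57%.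

Of every 100 steps of this step's class 0 have the bond in C5-C9's place further along at the saddle point, 98 the one in C6-O8's place, and in 2 the two are level or no call can be made; in this step C6-O8 is the further along. On a next step of this step's class allow for 5 points to either side of the class's median: eight of ten or more of its steps lie within that.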